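`CO[B:3](OC)[CH2:9]/[CH:2]=[CH:5]/C.FC(F)[CH:6]=[O:4]`

Two methoxy groups sit on the boron B3, which also carries the methylene end C9. A methyl group sits on C5 of the double bond C2-C5, and a difluoromethyl group sits on the carbonyl carbon C6. The reaction as drawn is `CO[B:3](OC)[CH2:9]/[CH:2]=[CH:5]/C.FC(F)[CH:6]=[O:4]>>CO[B:3](OC)[O:4][C@@H:6](C(F)F)[C@@H:5](C)[CH:2]=[CH2:9]`.

As drawn, from left to right, this step is an allylboration of an aldehyde.

Which bonds change? C5-C6 and B3-O4 form, while C9-B3 breaks. C2-C9 rises to a double bond, C5-C2 drops to a single bond, and O4-C6 drops to a single bond. At the transition state the reacting atoms form a ring of six atoms, in a chair.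

What can the structures alone say about the energy? The forecaster reasoned that the two methoxy groups would dampen the Lewis acidity of boron and raise the barrier. It reasoned that the difluoromethyl group would make C6 more electrophilic and lower the barrier. The methyl group on C5 was expected to add a mild cost. The forecaster reasoned that the new boron-oxygen bond would drive the step strongly downhill. It expected the electron-poor aldehyde to push the step further in that direction.

How high is the barrier? For the numbers here, what follows is electronic energy at ωB97M-V/def2-TZVP on geometries from B3LYP-D3(BJ)/def2-SVP in the gas phase wherever nothing else is named, with each barrier counted from the separated molecules. The calculation finds a barrier of 4.0 kcal/mol in electronic energy above the separated molecules at ωB97M-V/def2-TZVP//B3LYP-D3(BJ)/def2-SVP in the gas phase. The blind forecast of 15.0 kcal/mol for the barrier in electronic energy above the separated molecules at ωB97M-V/def2-TZVP//B3LYP-D3(BJ)/def2-SVP in the gas phase came out 11.0 kcal/mol too high.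

Does the number stay put from one kind of energy to the next? Zero-point energy brings a barrier of 5.8 kcal/mol in electronic energy with zero-point energy above the separated molecules at ωB97M-V/def2-TZVP//B3LYP-D3(BJ)/def2-SVP in the gas phase. Enthalpy comes next, with a barrier of 4.6 kcal/mol in enthalpy above the separated molecules at ωB97M-V/def2-TZVP//B3LYP-D3(BJ)/def2-SVP in the gas phase. Free energy then shows a barrier of 21.4 kcal/mol in free energy (harmonic, 1 atm) above the separated molecules at ωB97M-V/def2-TZVP//B3LYP-D3(BJ)/def2-SVP in the gas phase. The treatment of low modes after Grimme places each vibration's entropy between that of a harmonic oscillator and that of a free rotor, the softer the vibration the closer to the rotor, while zero-point energy and enthalpy stay harmonic. That treatment gives a barrier of 20.9 kcal/mol in free energy (low modes after Grimme, 1 atm) above the separated molecules at ωB97M-V/def2-TZVP//B3LYP-D3(BJ)/def2-SVP in the gas phase. The standard state comes last, and the harmonic treatment has a barrier of 19.5 kcal/mol in free energy (harmonic, 1 M) above the separated molecules at ωB97M-V/def2-TZVP//B3LYP-D3(BJ)/def2-SVP in the gas phase. The treatment after Grimme has a barrier of 19.0 kcal/mol in free energy (low modes after Grimme, 1 M) above the separated molecules at ωB97M-V/def2-TZVP//B3LYP-D3(BJ)/def2-SVP in the gas phase.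

From where is the barrier counted? The two partners also form a complex, and that complex offers a second zero. Counted from it, the same saddle point shows a barrier of 12.4 kcal/mol in electronic energy above the complex of the two partners at ωB97M-V/def2-TZVP//B3LYP-D3(BJ)/def2-SVP in the gas phase. In free energy the same count shows a barrier of 15.0 kcal/mol in free energy (low modes after Grimme, 1 M) above the complex of the two partners at ωB97M-V/def2-TZVP//B3LYP-D3(BJ)/def2-SVP in the gas phase. Counted from the complex of the two partners the barrier in electronic energy at B3LYP-D3(BJ)/def2-SVP in the gas phase is 12.4 kcal/mol higher than counted from the separated molecules. The depth of the complex is no sharp number here: in a double-zeta basis close partners borrow each other's basis functions, and that lowers both the complex and the transition state by a few kcal/mol against the separated molecules.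

Where does the step lead? The step has a -48.4 kcal/mol reaction energy in electronic energy between the separate, relaxed molecules of the two sides at ωB97M-V/def2-TZVP//B3LYP-D3(BJ)/def2-SVP in the gas phase. The blind forecast of -31.0 kcal/mol for the reaction energy in electronic energy between the separate, relaxed molecules of the two sides at ωB97M-V/def2-TZVP//B3LYP-D3(BJ)/def2-SVP in the gas phase came out 17.4 kcal/mol too high. The path has a -37.9 kcal/mol reaction energy in electronic energy between the minima at the two ends of the path at ωB97M-V/def2-TZVP//B3LYP-D3(BJ)/def2-SVP in the gas phase. It also has a -37.2 kcal/mol reaction energy in electronic energy between the minima at the two ends of the path at B3LYP-D3(BJ)/def2-SVP in the gas phase.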